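`O[N:5]1[CH:12]=N[NH:2][NH:4]1>>[H]/[N:4]=[N:5]\O.N1=[CH:12][NH:2]1` is the first reaction, and `C[O:8][C:9](C)(C)[CH2:10][NH2:1]>>C[O:8][CH2:10][C:9](C)(C)[NH2:1]` is the second reaction. The two share no molecule. What goes into the first reaction?

The reactant `O[N:5]1[CH:12]=N[NH:2][NH:4]1` is a ring of five atoms. Going round it, one meets N5, C12, a nitrogen without a label, N2 and N4, and N4 is bonded back to N5. N5 bears a hydroxyl group. C12 bears one hydrogen and is doubly bonded to the unlabelled nitrogen. N2 and N4 each bear one hydrogen. Four of the five ring atoms are nitrogen, and the only carbon of the molecule is C12.

Which bonds change in this ring? N5-C12 breaks and N4-N2 breaks. The ring is opened at two places. N2-C12 forms, and it joins two atoms that were each already bonded to the unlabelled nitrogen. N5-N4 rises to a double bond. At the transition state the reacting atoms N2, C12, N5 and N4 form a ring of four atoms.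

What is there at the end that was not there at the start? The two cuts leave two fragments, `[H]/[N:4]=[N:5]\O` and `N1=[CH:12][NH:2]1`. One is an open chain in which N4, with its hydrogen, is doubly bonded to N5, and N5 still bears the hydroxyl group. The other is a ring of three atoms made of C12, N2 and the unlabelled nitrogen, and the carbon-nitrogen double bond of the reactant is still drawn in it.

How high is the barrier of this ring opening, and by which convention is it counted?

The level is ωB97M-V/def2-TZVP on geometries from B3LYP-D3(BJ)/def2-SVP in the gas phase throughout; each barrier is counted from the minimum at the reactant end of the path. Temperature 298.15 K; zero-point and thermal terms from the frequencies at B3LYP-D3(BJ)/def2-SVP.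

The barrier of the first reaction, kind by kind, in kcal/mol: 79.0 (electronic energy), 76.2 (with zero-point energy), 76.2 (enthalpy), 76.2 (free energy, harmonic, 1 atm), 76.2 (free energy, low modes after Grimme, 1 M).

What goes into the second reaction? The reactant `C[O:8][C:9](C)(C)[CH2:10][NH2:1]` is an open chain with no ring at all. C9 is a carbon without hydrogen: it bears two methyl groups, the oxygen O8 of a methoxy group, and the methylene carbon C10. C10 in turn bears the amino nitrogen N1. Every bond in this molecule is drawn single.

Which bonds change here? C9-O8 breaks and C10-N1 breaks, while C9-N1 forms and C10-O8 forms. The methoxy group moves from C9 to C10, and the amino group moves from C10 to C9. The bond that links these two carbon atoms is drawn the same on both sides. At the transition state the reacting atoms O8, C9, C10 and N1 form a ring of four atoms.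

What is there at the end? The product `C[O:8][CH2:10][C:9](C)(C)[NH2:1]` is again one open chain with the same groups. The amino group now stands on the carbon with the two methyl groups, and the methoxy oxygen stands on the methylene carbon.

For the second reaction, in kcal/mol: 81.2 in electronic energy, 76.9 with zero-point energy, 77.2 as an enthalpy, 76.3 as a free energy (harmonic, 1 atm), 76.4 as a free energy (low modes after Grimme, 1 M).

Where are the two reactions alike, read off the drawings? Each starts from one neutral molecule, and each passes a transition state whose reacting atoms close a ring of four. Where are they unlike? One reactant is a ring built chiefly of nitrogen, with a double bond and a hydroxyl group; the other is a saturated chain of carbon with one oxygen and one nitrogen. In one reaction a double bond appears that was absent at the start; in the other two single bonds are exchanged for two single bonds. As to the count of molecules and the part of hydrogen, the first reaction turns one molecule into two, the second reaction one into one; in neither is a hydrogen among the atoms whose bonds form or break.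

What does zero-point energy do to each barrier? In the calculation, zero-point energy shifts the second reaction's barrier by -4.3 kcal/mol and the first reaction's by -2.8 kcal/mol; 1.5 kcal/mol lies between the two steps, and the lower one is the second reaction's.

What does the step from enthalpy to free energy bring? Going from enthalpy to free energy (harmonic, 1 atm) moves the first reaction's barrier by 0.0 kcal/mol and the second's by -0.9 kcal/mol: about the same step in both.

How do the two zero-point steps stand among other computed reactions of their own kind? The first reaction's zero-point step, -2.8 kcal/mol, lies between the first and the last tenth of the 1,588 computed reactions in which one molecule ends as more: median -4.2 kcal/mol, first and last tenth -6.1 kcal/mol and -2.3 kcal/mol. Among the 5,363 computed reactions in which one molecule stays one the zero-point step has a median of -2.2 kcal/mol and its first and last tenth at -3.9 kcal/mol and -0.9 kcal/mol: the second reaction's, -4.3 kcal/mol, lies below the first.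

Does the change of standard state matter for either barrier?

A move of the standard state from 1 atm to 1 M changes neither free-energy barrier: one species goes in and one saddle point comes out in each reaction.

What is left of the gap between the two barriers at the end of the walk? The computed values say that in electronic energy the second reaction's barrier is the higher by 2.2 kcal/mol, in free energy (low modes after Grimme, 1 M) by 0.2 kcal/mol: the gap has shrunk by 2.0 kcal/mol.

And how does this pair stand among pairs of its kind? Against the run of pairs of this kind, of which 66 in 100 show it, the reaction whose molecule ends as more does not have the lower zero-point step.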